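Question: in the step `COC(=O)[c:9]1nc[cH:4][n:5][n:3]1.OC[C:7]#[CH:6]>>COC(=O)[c:9]1nc[cH:4][cH:6][c:7]1CO.[N:5]#[N:3]`, which bonds are new, which are gone, and what margin belongs on a further step of its class?

Answer: C9 carries the methyl ester group and stands in the ring between N3 and the third ring nitrogen. C4 carries one hydrogen and stands between N5 and an unlabelled ring carbon. On the alkyne, C7 carries the hydroxymethyl group and C6, the terminal carbon, carries one hydrogen. As drawn, from left to right, this step is a Diels-Alder reaction of a triazine or pyridazine with an alkyne in which dinitrogen leaves in the same kinetic step. From the saddle point the path followed at this level leads down to the aromatic ring and dinitrogen and passes the bicyclic adduct's geometry without stopping at a minimum.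

On the left stand a methyl triazinecarboxylate, with three nitrogen atoms in its six-membered ring, and propargyl alcohol, in which C7 and C6 share a triple bond. On the right stand a methyl pyridinecarboxylate, with one nitrogen atom in its six-membered ring, and dinitrogen. The new bonds are C9-C7 and C4-C6, and each joins a ring carbon of the triazine to an alkyne carbon. The bonds that are gone are C9-N3 and N5-C4. N3 and N5 leave the ring bonded to each other, as the dinitrogen molecule with its triple bond. In the pyridine, C7 and C6 are neighbouring ring atoms, and the hydroxymethyl group on C7 stands next to the ester-bearing C9.

One set of geometries, optimised at B3LYP-D3(BJ)/def2-SVP, serves both levels; the energies are electronic, in the gas phase; a reaction energy is the difference between the separate, relaxed molecules of the two sides. For this step the calculation gives a reaction energy of -107.8 kcal/mol at M06-2X/def2-TZVP and of -108.8 kcal/mol at ωB97M-V/def2-TZVP: the reaction energy shifts by -1.0 kcal/mol. Over 156 counted steps of this class, the median shift is -1.3 kcal/mol and eight of ten fall between -2.0 kcal/mol and -0.8 kcal/mol; among those counted, this step lies inside that span. On a further step of the class, the reaction energy at ωB97M-V/def2-TZVP is estimated as the one at M06-2X/def2-TZVP less 1.3 kcal/mol, give or take 0.7 kcal/mol, as far as that span reaches from the median; it is the shift's spread that the margin measures: how near either level comes to the true value is another matter. This step by the rule: -107.8 kcal/mol less 1.3 kcal/mol comes to -109.1 kcal/mol; the calculation at ωB97M-V/def2-TZVP has -108.8 kcal/mol; 0.3 kcal/mol apart, inside the margin.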